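Question: for the rearrangement `Clc1ccc([S@:1]([CH2:3][CH:7]=[CH2:9])=[O:6])cc1>>Clc1ccc([S:1][O:6][CH2:9][CH:7]=[CH2:3])cc1`, follow the path from the reactant end to the product end and say where the transition state lies, in which order the bonds change and how high the barrier is.

At the reactant end stands `Clc1ccc([S@:1]([CH2:3][CH:7]=[CH2:9])=[O:6])cc1`. Sulfur S1 carries three groups: the chlorophenyl ring, the oxygen O6, and the allyl chain, which is attached through the methylene carbon C3. From C3 the chain runs on to C7 and ends at the terminal methylene carbon C9, with the double bond drawn between C7 and C9. In the product `Clc1ccc([S:1][O:6][CH2:9][CH:7]=[CH2:3])cc1` the same chain hangs on oxygen, and it is held through C9. Two bonds are therefore exchanged. C9-O6 forms. C3-S1 breaks. The double bond moves along the chain: C7-C3 rises to a double bond, and C9-C7 drops to a single bond. The link S1-O6, drawn double in the reactant, drops to a single bond. The reacting atoms S1, C3, C7, C9 and O6 form a ring of five atoms in the transition state. The chlorophenyl ring stays on S1 throughout and takes no part in the exchange.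

Three things are open. Where on the path does the transition state lie? Do the two exchanged bonds change together or one after the other? How high is the barrier?

Two conventions come in at this place. As to the energies, unless something else is named, an energy here is an electronic energy at B3LYP-D3(BJ)/def2-SVP in the gas phase, and a barrier is counted from the minimum at the reactant end of the path. As to the bonds, by bond order is meant the Wiberg bond order in the IAO basis.

The things to look at on the reactant side of the path are the distance between C9 and O6 and the state of the link from sulfur to carbon. The calculation gives that at 26% of the stretch of the path in which the bonds change the electronic energy at B3LYP-D3(BJ)/def2-SVP in the gas phase is 8.2 kcal/mol above the minimum at the reactant end of the path, with C9-O6 at 2.41 Å (bond order 0.15), C3-S1 at 2.23 Å (0.55).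

Where is the top of the path? According to the calculation, the transition state lies at 52% of the stretch of the path in which the bonds change, and judged by how far the bond changes have come, the transition state is central.

On the product side of the top the same two contacts are the ones to watch, now with the question of how much of the link from C3 to S1 remains. The calculation finds that at 74% of the stretch of the path in which the bonds change the electronic energy at B3LYP-D3(BJ)/def2-SVP in the gas phase is 7.7 kcal/mol above the minimum at the reactant end of the path, with C9-O6 at 1.79 Å (bond order 0.63), C3-S1 at 2.67 Å (0.15).

Which of the two bonds changes first? By the calculation, along the path C3-S1 changes before C9-O6. The path itself is simple in form: the path has a single stage.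

There remains the height. For the climb to the transition state the calculation gives an 11.4 kcal/mol barrier in electronic energy above the minimum at the reactant end of the path at B3LYP-D3(BJ)/def2-SVP in the gas phase. On the same geometries the calculation gives a 23.8 kcal/mol barrier in electronic energy above the minimum at the reactant end of the path at ωB97M-V/def2-TZVP//B3LYP-D3(BJ)/def2-SVP in the gas phase.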